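Start with the groups you can read off the drawing, `O[C:7](O)=[O:1].N[CH:2]=[CH2:8]>>N[CH:2]1[O:1][C:7](O)(O)[CH2:8]1`: two hydroxyl groups sit on C7, and an amino group sits on C2. In this step, as in every member of its class, a carbon-carbon bond forms, a carbon-oxygen bond forms, a carbon-carbon double bond becomes a single bond and a carbon-oxygen double bond becomes a single bond; the members are steps that start from two molecules, all from a public data set and recomputed here. In the steps of one class the same bonds change and the same ones share an atom; the members have at most 10 non-hydrogen atoms. What are the two molecules? On one side stands carbonic acid, whose central carbon, C7, carries no hydrogen and has a double bond to O1. On the other side stands aminoethene, a two-carbon alkene: C2 carries one hydrogen beside its amino group, and C8 is a methylene end joined to C2 by the double bond. Which atoms meet? The carbonyl carbon C7 meets the methylene end C8, and C7-C8 forms. The carbonyl oxygen O1 meets the amine-bearing carbon C2, and O1-C2 forms. And what becomes of the two double bonds? C2-C8 drops to a single bond, and C7-O1 drops to a single bond. At the saddle point, the reacting atoms form a ring of four atoms. What is new in the product? You now have a four-membered ring of three carbons and one oxygen. C7 bears O1, C8 and both hydroxyl groups; C2 bears O1, C8, the amino group and its hydrogen; C8 is a methylene bridging the two. Electronic energies in the gas phase, barriers from the separated molecules; both levels on geometries from B3LYP-D3(BJ)/def2-SVP. At B3LYP/def2-SVP this step's barrier is 42.0 kcal/mol, at B3LYP-D3(BJ)/def2-SVP 37.6 kcal/mol: a move by -4.4 kcal/mol. That move has a median of -5.7 kcal/mol in its class (193 steps computed alike) and runs from -7.1 kcal/mol to -4.8 kcal/mol in eight of ten: this step lies over the upper end of that span. What carries over to a next step computed alike is the barrier at B3LYP/def2-SVP plus the class's median, with an allowance of 1.4 kcal/mol, as an estimate of the barrier at B3LYP-D3(BJ)/def2-SVP: it held in eight of ten or more of these steps. This step's own barriers, 42.0 kcal/mol at B3LYP/def2-SVP and 37.6 kcal/mol at B3LYP-D3(BJ)/def2-SVP, differ by 4.4 kcal/mol; once the median is added the distance is 1.3 kcal/mol (the sum: 36.3 kcal/mol): within the allowance; the allowance is the longer of the span's two sides from the median, so a step beyond the end nearer the median can still lie within the allowance. This step belongs to the 193 steps counted.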